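`C[C:5](C)([OH:3])[C@H:7](C)[O:2]O`

The ring of four atoms in which the bonds change at the saddle point is made of C5, O3, C7 and O2 in this reaction: `C[C:5](C)([OH:3])[C@H:7](C)[O:2]O>>C[C:5](C)([O:2]O)[C@@H:7](C)[OH:3]`. Sorted by what happens to the bonds, this step stands with steps that start from one molecule, from two public data sets, recomputed at one level, in which likewise two carbon-oxygen bonds form and two carbon-oxygen bonds break. For the class it counts which bonds change and which of them share an atom, nothing else in the molecule; no member has more than 9 non-hydrogen atoms.

The reactant is a neutral molecule of five carbons and three oxygens, and no atom in it bears a formal charge. Two of its carbons, C5 and C7, are bonded to each other, and each carries one of the oxygen groups. C5 is a tertiary carbon: besides C7 it holds two methyl groups and a hydroxyl group, whose oxygen is O3, and that oxygen bears a hydrogen. C7 is a secondary carbon and a stereocentre: besides C5 it holds one methyl group, one hydrogen and a hydroperoxy group, attached through O2, and O2 bears the outer oxygen of that group with its hydrogen. In this step C5-O3 breaks and C7-O2 breaks; C5-O2 forms and C7-O3 forms. The product is an isomer of the reactant: C5 now bears the hydroperoxy group through O2, C7 now bears the hydroxyl group through O3, and the drawing gives C7 the opposite handedness.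

The two barriers told here count from the minimum at the reactant end of the path; in this class one molecule passes through the saddle point; all at B3LYP-D3(BJ)/def2-SVP, geometries and harmonic frequencies too, as an ideal gas at 298.15 K and 1 atm. Three terms lead from the electronic barrier to the free energy of activation: zero-point energy, thermal enthalpy, and minus the temperature times the entropy, each as a change. The electronic barrier of this step, 75.1 kcal/mol, becomes 71.6 kcal/mol in free energy: the correction amounts to -3.5 kcal/mol. By itself the entropy term is -0.7 kcal/mol: on one molecule's way to the saddle point, translation and nearly all rotation stay as they were. Among 127 steps of this class the correction runs from -4.9 kcal/mol to -2.6 kcal/mol in four cases of five, with -3.5 kcal/mol as its median; the step told here lies inside that range. To estimate a further step of this class, take 3.5 kcal/mol off its electronic barrier and expect to be within 1.4 kcal/mol, as for at least four in five counted steps. Here: 75.1 kcal/mol less 3.5 kcal/mol leaves 71.6 kcal/mol, against 71.6 kcal/mol computed: 0.0 kcal/mol apart, inside the margin.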